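The reactant `O=C1C=C(c2ncco2)[C@@H]1F` is a ketone whose carbonyl carbon sits in a four-membered ring. Its labelled form, `O=[C:2]1[CH:5]=[C:1](c2ncco2)[C@@H:6]1F`, shows what stands on each ring atom. C2 is the carbonyl carbon. C5 carries one hydrogen and is joined by the drawn double bond to C1, which bears the oxazole ring. C6 closes the ring between C1 and C2, and it carries one hydrogen and the fluorine atom; it is the one stereocentre of the molecule.

Both paths discussed here open the ring at the same place: C2-C6 breaks. C2-C5 rises to a double bond, which turns C2 into a ketene carbon. C1-C6 rises to a double bond, and C5-C1 drops to a single bond. These four changes are common to both paths, and the fork lies in the new alkene. One path gives the E-alkene `O=[C:2]=[CH:5]/[C:1](=[CH:6]\F)c1ncco1`, in which the fluorine on C6 stands cis to C5. The other gives the Z-alkene `O=C=C/C(=C/F)c1ncco1`, in which the fluorine stands cis to the oxazole ring.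

From these structures the forecaster reasoned that the step would be a conrotatory electrocyclic opening to a vinylketene. It reasoned that the two paths would differ in which way C6 turns as the bond breaks. The forecaster reasoned that the fluorine would rotate inward toward the ketene chain on the E-alkene path, and it reasoned that the fluorine would rotate outward on the Z-alkene path. The forecaster argued that inward rotation would force the fluorine lone pairs to overlap with the filled breaking sigma orbital and would raise the energy of the transition structure. It argued that outward rotation would let a lone pair mix with the empty antibonding combination and would lower that energy. The forecaster judged that the hydrogen on C6 would be indifferent to taking the inward position. It thought that the oxazole ring on C1 would not rotate and would add a small cost to having fluorine beside it in the Z-alkene. The forecaster expected that the Z-alkene path would have the lower barrier, and it judged that the ring carbonyl would temper the gap between the two.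

What follows is electronic energy at ωB97M-V/def2-TZVP on geometries from B3LYP-D3(BJ)/def2-SVP in the gas phase wherever nothing else is named, with each barrier counted from the reactant at its lowest located minimum. On the direction of the difference, the blind forecast that the Z-alkene path would have the lower barrier holds: the barrier in electronic energy above the reactant at its lowest located minimum at ωB97M-V/def2-TZVP//B3LYP-D3(BJ)/def2-SVP in the gas phase on the E-alkene path, 36.6 kcal/mol, is higher than that on the Z-alkene path, 26.0 kcal/mol. The blind forecast of 7.0 kcal/mol for the gap by which the Z-alkene path would lie below the other, both barriers taken in electronic energy above the reactant at its lowest located minimum at ωB97M-V/def2-TZVP//B3LYP-D3(BJ)/def2-SVP in the gas phase, came out 3.6 kcal/mol too small. Between the two saddle points, the barrier in electronic energy above the reactant at its lowest located minimum at ωB97M-V/def2-TZVP//B3LYP-D3(BJ)/def2-SVP in the gas phase of the E-alkene path lies 10.6 kcal/mol above that of the Z-alkene path. The Z-alkene path is favoured over the E-alkene path, of the paths computed.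

The next question is where each saddle point stands along its path and what its reacting atoms look like. The bond orders are of Wiberg's kind, in the IAO basis and the charges are IAO charges, at B3LYP-D3(BJ)/def2-SVP. The transition state is central in both paths. The bond to compare at these two structures is C2-C6, together with the two atoms it joins. The two paths are about the same in the C2-C6 distance, the charge on C2 and the charge on C6, all at the transition state.

The far ends of the two paths come next, the two alkenes drawn at the outset. The reaction energy in electronic energy between the separate, relaxed molecules of the two sides at ωB97M-V/def2-TZVP//B3LYP-D3(BJ)/def2-SVP in the gas phase on the Z-alkene path, 0.2 kcal/mol, is higher than that on the E-alkene path, -4.5 kcal/mol. Set beside the barriers given above, the barrier in electronic energy above the reactant at its lowest located minimum at B3LYP-D3(BJ)/def2-SVP in the gas phase on the Z-alkene path, 22.3 kcal/mol, is lower than that on the E-alkene path, 33.0 kcal/mol.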